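In the azide `[N-:9]=[N+:5]=[N:2]c1ccccc1Cl` N2 carries a chlorophenyl ring, N5 stands in the middle of the three nitrogens and N9 stands at the open end. In the alkyne `[CH:4]#[C:8]COC(F)(F)F` C4 carries a hydrogen and C8 carries a methylene group, which in turn bears the trifluoromethoxy group; in the alkyne `C#CCC(F)(F)F` the same methylene bears the trifluoromethyl group. The reaction `Clc1ccccc1[N:2]=[N+:5]=[N-:9].FC(F)(F)OC[C:8]#[CH:4]>>FC(F)(F)OC[c:8]1[n:9][n:5][n:2](-c2ccccc2Cl)[cH:4]1` joins N2 to C4 and N9 to C8: N2-C4 and N9-C8 form in the same step. The product `FC(F)(F)OC[c:8]1[cH:4][n:2](-c2ccccc2Cl)[n:5][n:9]1` holds a five-membered ring of three nitrogens and two carbons. Everything else in the two reactions is identical. The change touches neither a reacting atom nor a neighbour of one: the methylene stands between the group and C8. Three questions arise. How high is the barrier in each member? What do the two new bonds look like at each transition state? Where does each step end?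

Unless something else is named, an energy here is an electronic energy at ωB97M-V/def2-TZVP on geometries from B3LYP-D3(BJ)/def2-SVP in the gas phase and a barrier is counted from the separated molecules. Across the pair, going from the trifluoromethoxy member to the trifluoromethyl member raises the barrier in electronic energy above the separated molecules at ωB97M-V/def2-TZVP//B3LYP-D3(BJ)/def2-SVP in the gas phase by 1.2 kcal/mol, from 15.8 kcal/mol to 17.0 kcal/mol.

The methylene stands on C8, and the bond to ask about next is N9-C8, with N2-C4 beside it. In the optimised structures, N2-C4 at the transition state of the trifluoromethoxy member, 2.16 Å, and N9-C8, 2.18 Å, are about the same, and N2-C4 at the transition state of the trifluoromethyl member, 2.18 Å, and N9-C8, 2.16 Å, are about the same. The two bonds can also be followed by their orders: bond orders are Wiberg bond orders in the IAO basis, at B3LYP-D3(BJ)/def2-SVP. How far has each bond come? N2-C4 and N9-C8 are about equally far along at the transition state of the trifluoromethoxy member, and N9-C8 and N2-C4 are about equally far along at the transition state of the trifluoromethyl member. Set side by side, the two members are about the same in the N2-C4 distance, the N9-C8 distance, the mean share of their change in bond order that the two forming bonds have made and the synchronicity, all at the transition state. Along the path, the transition state is early in both members. For the end of the step, the reaction energy in electronic energy between the separate, relaxed molecules of the two sides at ωB97M-V/def2-TZVP//B3LYP-D3(BJ)/def2-SVP in the gas phase for the trifluoromethoxy member, -76.2 kcal/mol, and that for the trifluoromethyl member, -75.4 kcal/mol, are about the same. For the method that supplied the geometries, the barrier in electronic energy above the separated molecules at B3LYP-D3(BJ)/def2-SVP in the gas phase for the trifluoromethoxy member, 10.9 kcal/mol, is lower than that for the trifluoromethyl member, 12.3 kcal/mol.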